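The bonds at stake in `C/[N+:4]([CH2-:8])=[CH:3]\C#N.CC(=O)N[CH:6]=[CH2:1]>>CC(=O)N[C@@H:6]1[CH2:8][N:4](C)[C@@H:3](C#N)[CH2:1]1` are C3-C1 and C8-C6, both to be made, and C1-C6, drawn double on the left and single on the right. The step drawn here, read from left to right, is a 1,3-dipolar cycloaddition of an azomethine ylide to an alkene.

Two molecules stand on the left. The ylide has C3, N4 and C8 as its reacting chain of three atoms. N4 is the middle atom: it carries a methyl group and the formal positive charge, and a double bond joins it to C3. C8 is a methylene end with the formal negative charge. C3 carries one hydrogen and a cyano group. In the alkene, C1 is a terminal methylene, and C6 carries one hydrogen and the nitrogen of an acetamido group. One molecule stands on the right: a five-membered ring of N4, C3, C1, C6 and C8, with no formal charge. The new bond C3-C1 joins the cyano-bearing carbon to the methylene carbon of the alkene, and the new bond C8-C6 joins the methylene end of the ylide to the acetamido-bearing carbon. The carbon-nitrogen double bond of the ylide is a single bond in the product. No bond of the drawing is broken outright. C3 and C6 are stereocentres, each drawn with a defined configuration.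

The comparison is of electronic energies in the gas phase; reaction energies are differences between the separate, relaxed molecules of the two sides; both levels are run on one set of geometries, from B3LYP-D3(BJ)/def2-SVP. This step's reaction energy is -45.6 kcal/mol at B3LYP/def2-SVP and -51.9 kcal/mol at B3LYP-D3(BJ)/def2-SVP; the shift is -6.3 kcal/mol. Over 449 counted steps of this class, the shift has a median of -8.0 kcal/mol, eight of ten from -9.3 kcal/mol to -6.5 kcal/mol; this step, one of those counted, lies over that span. Given a further step of the class, the estimate of the reaction energy at B3LYP-D3(BJ)/def2-SVP is the value at B3LYP/def2-SVP less 8.0 kcal/mol, allowing 1.5 kcal/mol, as far as that span reaches from the median; what the margin covers is the shift's spread among the counted steps, not the error of either level. On this step: -45.6 kcal/mol less 8.0 kcal/mol gives -53.6 kcal/mol; at B3LYP-D3(BJ)/def2-SVP the calculation gives -51.9 kcal/mol; the difference, 1.7 kcal/mol, is outside the margin. This step's reaction energy is better taken from ωB97M-V/def2-TZVP, which on the same geometries gives -60.4 kcal/mol.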